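`[CH2:4]=[CH:3][O-:8].O=C1N(C2CC2)[C:1](=O)[CH:5]=[CH:2]1`

The left side holds two small molecules. The first is a two-carbon anion: a methylene end, C4, is double-bonded to C3, and C3 carries the oxygen O8 with the formal negative charge. The second is a five-membered ring whose nitrogen bears a cyclopropyl group. A carbonyl group stands on each side of that nitrogen, and C1 is the carbon of one of them. C5 sits next to C1, C2 sits next to the other carbonyl carbon, and C2 and C5 share a double bond.

The step as drawn is `[CH2:4]=[CH:3][O-:8].O=C1N(C2CC2)[C:1](=O)[CH:5]=[CH:2]1>>O=C1N(C2CC2)[C:1]([O-])=[CH:5][C@@H:2]1[CH2:4][CH:3]=[O:8]`.

The step drawn here, read from left to right, is a Michael addition of an enolate or phenolate through carbon.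

One new bond forms, C4-C2. On the right, C3-O8 rises to a double bond and C4-C3 drops to a single bond. C2-C5 drops to a single bond, C5-C1 rises to a double bond, the bond from C1 to its oxygen drops to a single bond, and the formal negative charge stands on that oxygen.

How high is the barrier of this step, which kind of energy is being quoted, and from where is it counted?

Some ground rules come in here: what follows is electronic energy at ωB97M-V/def2-TZVP on geometries from B3LYP-D3(BJ)/ma-def2-SVP (with p functions on hydrogen) in a conductor-like polarizable continuum model of dimethyl sulfoxide wherever nothing else is named, with each barrier counted from the separated molecules; the geometries were optimised in that medium too.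

On that footing, the step has a barrier in electronic energy above the separated molecules at ωB97M-V/def2-TZVP//B3LYP-D3(BJ)/ma-def2-SVP (with p functions on hydrogen) in a conductor-like polarizable continuum model of dimethyl sulfoxide that comes to 3.4 kcal/mol.

Zero-point energy is the vibrational energy that a molecule keeps even at absolute zero.

With it included, the step has a barrier in electronic energy with zero-point energy above the separated molecules at ωB97M-V/def2-TZVP//B3LYP-D3(BJ)/ma-def2-SVP (with p functions on hydrogen) in a conductor-like polarizable continuum model of dimethyl sulfoxide that comes to 4.5 kcal/mol.

Enthalpy comes next, with a barrier in enthalpy above the separated molecules at ωB97M-V/def2-TZVP//B3LYP-D3(BJ)/ma-def2-SVP (with p functions on hydrogen) in a conductor-like polarizable continuum model of dimethyl sulfoxide that comes to 4.2 kcal/mol.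

The next stop is free energy, where the calculation arrives at a barrier in free energy (harmonic, 1 atm) above the separated molecules at ωB97M-V/def2-TZVP//B3LYP-D3(BJ)/ma-def2-SVP (with p functions on hydrogen) in a conductor-like polarizable continuum model of dimethyl sulfoxide that comes to 15.3 kcal/mol.

The low modes get their own treatment in a barrier in free energy (low modes after Grimme, 1 atm) above the separated molecules at ωB97M-V/def2-TZVP//B3LYP-D3(BJ)/ma-def2-SVP (with p functions on hydrogen) in a conductor-like polarizable continuum model of dimethyl sulfoxide that comes to 16.4 kcal/mol.

A change of standard state leads to a barrier in free energy (harmonic, 1 M) above the separated molecules at ωB97M-V/def2-TZVP//B3LYP-D3(BJ)/ma-def2-SVP (with p functions on hydrogen) in a conductor-like polarizable continuum model of dimethyl sulfoxide that comes to 13.4 kcal/mol.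

With that standard state and the low-mode treatment both in place, the step shows a barrier in free energy (low modes after Grimme, 1 M) above the separated molecules at ωB97M-V/def2-TZVP//B3LYP-D3(BJ)/ma-def2-SVP (with p functions on hydrogen) in a conductor-like polarizable continuum model of dimethyl sulfoxide that comes to 14.5 kcal/mol.

Each of those figures starts from the separated molecules. The two partners can also meet in a complex, and that gives a second zero.

From there the saddle point stands at a barrier in electronic energy above the complex of the two partners at ωB97M-V/def2-TZVP//B3LYP-D3(BJ)/ma-def2-SVP (with p functions on hydrogen) in a conductor-like polarizable continuum model of dimethyl sulfoxide that comes to 6.0 kcal/mol.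

The same zero yields a barrier in free energy (harmonic, 1 atm) above the complex of the two partners at ωB97M-V/def2-TZVP//B3LYP-D3(BJ)/ma-def2-SVP (with p functions on hydrogen) in a conductor-like polarizable continuum model of dimethyl sulfoxide that comes to 6.7 kcal/mol.

The gap between the two zeros has a figure of its own.

Counted from the complex of the two partners the barrier in electronic energy at B3LYP-D3(BJ)/ma-def2-SVP (with p functions on hydrogen) in a conductor-like polarizable continuum model of dimethyl sulfoxide is 5.1 kcal/mol higher than counted from the separated molecules. The depth of the complex is no sharp number here: in a double-zeta basis close partners borrow each other's basis functions, and that lowers both the complex and the transition state by a few kcal/mol against the separated molecules.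

Now for where the step leads.

The path shows a reaction energy of -17.0 kcal/mol in electronic energy between the minima at the two ends of the path at B3LYP-D3(BJ)/ma-def2-SVP (with p functions on hydrogen) in a conductor-like polarizable continuum model of dimethyl sulfoxide.

The step has a reaction energy of -21.7 kcal/mol in electronic energy between the minima at the two ends of the path at ωB97M-V/def2-TZVP//B3LYP-D3(BJ)/ma-def2-SVP (with p functions on hydrogen) in a conductor-like polarizable continuum model of dimethyl sulfoxide.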